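Which groups sit on the reacting atoms? In `C[C:3](C)=[N+:9]=[N-:6]`, C3 carries two methyl groups and N6 is the bare terminal nitrogen. In `C[C:7]#[C:8]c1ccco1`, C7 carries a methyl group and C8 a furan ring.

What happens to them? Written out, the step is `C[C:3](C)=[N+:9]=[N-:6].C[C:7]#[C:8]c1ccco1>>C[C:3]1(C)[N:9]=[N:6][C:8](c2ccco2)=[C:7]1C`. The step drawn here, read from left to right, is a 1,3-dipolar cycloaddition of a diazo compound to an alkyne. Two bonds form, C3-C7 and N6-C8. The drawn product holds a ring of five atoms.

What might one foresee from these structures? The forecaster reasoned that the two methyl groups on C3 would make the dipole more nucleophilic. It judged that the furan ring would leave the alkyne unactivated toward that nucleophile. It reasoned that the furan ring beside nitrogen would keep repulsion between the partners in check. On the energy released, the forecaster reasoned that gaining sigma bonds for a pi bond and weak dipole bonding should make the step exothermic. It argued that a quaternary carbon in the new ring should temper that gain.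

How high is the barrier? Unless something else is named, an energy here is an electronic energy at ωB97M-V/def2-TZVP on geometries from B3LYP-D3(BJ)/def2-SVP in the gas phase and a barrier is counted from the separated molecules. The calculation gives a 14.5 kcal/mol barrier above the separated molecules, in electronic energy at ωB97M-V/def2-TZVP//B3LYP-D3(BJ)/def2-SVP in the gas phase. The blind forecast of 18.0 kcal/mol for the barrier in electronic energy above the separated molecules at ωB97M-V/def2-TZVP//B3LYP-D3(BJ)/def2-SVP in the gas phase proved 3.5 kcal/mol too high.

What happens to that number as the kind of energy changes? With zero-point energy the saddle point stands at a 15.5 kcal/mol barrier above the separated molecules, in electronic energy with zero-point energy at ωB97M-V/def2-TZVP//B3LYP-D3(BJ)/def2-SVP in the gas phase. Enthalpy gives a 14.9 kcal/mol barrier above the separated molecules, in enthalpy at ωB97M-V/def2-TZVP//B3LYP-D3(BJ)/def2-SVP in the gas phase. Free energy brings a 28.2 kcal/mol barrier above the separated molecules, in free energy (harmonic, 1 atm) at ωB97M-V/def2-TZVP//B3LYP-D3(BJ)/def2-SVP in the gas phase. Treating the low modes after Grimme yields a 28.8 kcal/mol barrier above the separated molecules, in free energy (low modes after Grimme, 1 atm) at ωB97M-V/def2-TZVP//B3LYP-D3(BJ)/def2-SVP in the gas phase.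

What does the standard state add? The standard state of a free energy says at what pressure or concentration each molecule is counted, and for a dissolved species it is a fixed concentration in place of a fixed pressure. On that footing the harmonic treatment comes to a 26.3 kcal/mol barrier above the separated molecules, in free energy (harmonic, 1 M) at ωB97M-V/def2-TZVP//B3LYP-D3(BJ)/def2-SVP in the gas phase. The low-mode treatment comes to a 26.9 kcal/mol barrier above the separated molecules, in free energy (low modes after Grimme, 1 M) at ωB97M-V/def2-TZVP//B3LYP-D3(BJ)/def2-SVP in the gas phase.

Does the method move the barrier? Level after level on the same structures (the saddle point and the minima on both sides, from B3LYP-D3(BJ)/def2-SVP), the barrier in electronic energy above the separated molecules in the gas phase reads 11.8 kcal/mol at B3LYP-D3(BJ)/def2-SVP, 14.0 kcal/mol at B3LYP-D3(BJ)/def2-TZVP, 13.1 kcal/mol at PBE0-D3(BJ)/def2-TZVP, 15.0 kcal/mol at ωB97X-D/6-311+G(d,p) and 14.5 kcal/mol at ωB97M-V/def2-TZVP. Each can also be set against the level of the geometry. With B3LYP-D3(BJ)/def2-SVP as the reference, B3LYP-D3(BJ)/def2-TZVP//B3LYP-D3(BJ)/def2-SVP gives a barrier, counted from the separated molecules, that is 2.2 kcal/mol higher, in electronic energy in the gas phase. With B3LYP-D3(BJ)/def2-SVP as the reference, PBE0-D3(BJ)/def2-TZVP//B3LYP-D3(BJ)/def2-SVP gives a barrier, counted from the separated molecules, that is 1.3 kcal/mol higher, in electronic energy in the gas phase. In turn, with B3LYP-D3(BJ)/def2-SVP as the reference, ωB97X-D/6-311+G(d,p)//B3LYP-D3(BJ)/def2-SVP gives a barrier, counted from the separated molecules, that is 3.2 kcal/mol higher, in electronic energy in the gas phase.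

And a continuum solvent? Going from the gas phase to a conductor-like polarizable continuum model of acetonitrile at B3LYP-D3(BJ)/def2-SVP, in electronic energy, moves the barrier, counted from the separated molecules, by 0.1 kcal/mol: the two values count as about the same. Likewise, going from the gas phase to the SMD (solvation model based on density) continuum model of acetonitrile at B3LYP-D3(BJ)/def2-SVP, in electronic energy, moves the barrier, counted from the separated molecules, by 0.2 kcal/mol: the two values count as about the same. For the second solvent, going from the gas phase to a conductor-like polarizable continuum model of toluene at B3LYP-D3(BJ)/def2-SVP, in electronic energy, moves the barrier, counted from the separated molecules, by 0.2 kcal/mol: the two values count as about the same. With its other model, going from the gas phase to the SMD (solvation model based on density) continuum model of toluene at B3LYP-D3(BJ)/def2-SVP, in electronic energy, moves the barrier, counted from the separated molecules, by 0.9 kcal/mol: the two values count as about the same.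

Where does the step lead? The path shows a -48.2 kcal/mol reaction energy between the minima at the two ends of the path, in electronic energy at B3LYP-D3(BJ)/def2-SVP in the gas phase. The path also shows a -55.0 kcal/mol reaction energy between the minima at the two ends of the path, in electronic energy at ωB97M-V/def2-TZVP//B3LYP-D3(BJ)/def2-SVP in the gas phase. The two sides show a -61.4 kcal/mol reaction energy between the separate, relaxed molecules of the two sides, in electronic energy at ωB97M-V/def2-TZVP//B3LYP-D3(BJ)/def2-SVP in the gas phase. The blind forecast of -40.0 kcal/mol for the reaction energy in electronic energy between the separate, relaxed molecules of the two sides at ωB97M-V/def2-TZVP//B3LYP-D3(BJ)/def2-SVP in the gas phase proved 21.4 kcal/mol too high.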